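What does the step `CO[B:5](OC)[C@@H:7]1[CH:3]=[CH:2][CH:4]=[C:6]1C>>CO[B:5](OC)[C:6]1(C)[CH:7]=[CH:3][CH:2]=[CH:4]1` do to its bonds, and what barrier does it have? B5, the boron of a boryl group, is bonded to two oxygen atoms, each carrying a methyl group, and it sits on C7, which also bears one hydrogen; the neighbouring ring carbon C6 bears a methyl group. The step drawn here, read from left to right, is a [1,5]-sigmatropic shift of a boryl group around a cyclopentadiene ring. The reactant `CO[B:5](OC)[C@@H:7]1[CH:3]=[CH:2][CH:4]=[C:6]1C` has a five-membered carbon ring in which C7 is the saturated carbon, bonded to C3 and to C6. The two double bonds of the ring are C2-C3 and C6-C4, and the single bond C4-C2 joins them. C7 is drawn with a defined configuration. B5-C7 breaks and B5-C6 forms in the same step, which carries the boron from C7 to its ring neighbour C6. Within the ring, C7-C3 rises to a double bond and C4-C2 rises to a double bond, while C6-C4 drops to a single bond and C2-C3 drops to a single bond. In the product `CO[B:5](OC)[C:6]1(C)[CH:7]=[CH:3][CH:2]=[CH:4]1`, C6 is the saturated ring carbon and bears both the boron and the methyl group, and C7 bears hydrogen as its one substituent. Geometries from B3LYP-D3(BJ)/def2-SVP; on them electronic energies in the gas phase, barriers from the reactant at its lowest located minimum. This step's barrier is 21.0 kcal/mol at B3LYP-D3(BJ)/def2-SVP and 22.4 kcal/mol at B3LYP-D3(BJ)/def2-TZVP: it moves by +1.4 kcal/mol. Over 92 steps of the class, computed alike, that change has a median of +0.8 kcal/mol; its middle eight tenths run from +0.3 kcal/mol to +1.5 kcal/mol: this step lies inside that span. For a next step computed alike expect the barrier at B3LYP-D3(BJ)/def2-TZVP within 0.7 kcal/mol of its barrier at B3LYP-D3(BJ)/def2-SVP plus the class's median: in the class itself that held for eight of ten or more of the steps. With no median added, this step's two barriers, 21.0 kcal/mol and 22.4 kcal/mol, are 1.4 kcal/mol apart; the class's median added gives a sum of 21.8 kcal/mol, 0.6 kcal/mol away: within the allowance. The 92 steps counted include this step.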